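The bond to make in `CO[C:7](=O)[CH-:3][N+:6](C)(C)[CH2:1][C:4](C(F)(F)F)=[CH2:8]>>CO[C:7](=O)[C@@H:3]([CH2:8][C:4](C(F)(F)F)=[CH2:1])[N:6](C)C` is C8-C3, and the bond to break is C1-N6. The step drawn here, read from left to right, is a [2,3]-sigmatropic rearrangement of an allylic sulfonium or ammonium ylide. The starting molecule is an ammonium ylide with its two formal charges on neighbouring atoms: C3 carries the negative charge and N6 the positive one. C3 also holds one hydrogen and a methyl ester group, attached through the carbonyl carbon C7. N6 holds two methyl groups, and its fourth substituent is the allylic methylene C1. C1 is joined to C4, which carries a trifluoromethyl group and a double bond to the terminal methylene C8. Counting from C3, the atoms in sequence are N6, C1, C4 and C8, with the new bond joining the two ends of that chain. In the step, C8-C3 forms, C1-N6 breaks, C4-C1 rises to a double bond and C8-C4 drops to a single bond. The product carries no formal charges. N6 is a neutral tertiary amine nitrogen, C1 is now the terminal methylene, and C8 is a methylene linking C3 to C4. C3 now bears four different substituents and is a stereocentre, drawn in one configuration. The two barriers are taken from the reactant at its lowest located minimum; one level serves throughout, B3LYP-D3(BJ)/def2-SVP in the gas phase, for geometries and harmonic frequencies too; in this class one molecule passes through the saddle point. The zero-point energy is the vibrational energy left at absolute zero; the saddle point's share less the starting point's is added to the electronic barrier. This step's barrier is 8.4 kcal/mol in electronic energy and 7.0 kcal/mol with zero-point energy: a correction of -1.4 kcal/mol. A median correction of -0.9 kcal/mol comes from 67 counted steps of the class; the range -1.5 kcal/mol to -0.6 kcal/mol covers four of five; the step told here lies inside that range. Taking 0.9 kcal/mol off the electronic barrier of each of these steps gave the one with zero-point energy to within 0.6 kcal/mol in at least four cases in five: the margin to keep. Checked on this step itself: 7.5 kcal/mol from the rule, 7.0 kcal/mol from the calculation, a distance of 0.5 kcal/mol, inside the margin.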